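Let us start with the bonds that have to be made and broken, and here is the reaction on the board: `OC/[CH:5]=[CH:4]/COC/[CH:3]=[CH:9]/[CH:8]=[CH2:6]>>OC[C@H:5]1[CH2:6][CH:8]=[CH:9][C@@H:3]2COC[C@@H:4]21`. What has to be made? Two bonds form, C6-C5 and C3-C4. What has to be broken? No bond is broken outright, but three drawn double bonds give way: C6-C8 drops to a single bond, C9-C3 drops to a single bond, and C5-C4 drops to a single bond. Meanwhile C8-C9, drawn single in the reactant, rises to a double bond.

Now walk along the chain with me. A hydroxymethyl group sits on C5, and C5 is double-bonded to C4. C4 carries a methylene group joined to the ether oxygen, and that oxygen is joined through a second methylene group to C3. From C3 the chain runs on through C9 and C8 to C6, a methylene end: that is the diene, with its two double bonds separated by C8-C9. The partner double bond and the diene are therefore linked by a tether of three atoms.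

Which end meets which partner? C6 meets C5, and C3 meets C4. What do you get? Look at the product, `OC[C@H:5]1[CH2:6][CH:8]=[CH:9][C@@H:3]2COC[C@H:4]12`. Go round from C5 through C6, C8, C9, C3 and C4, and you are back at C5: a six-membered carbon ring, with its one double bond at C8-C9. Go round from C3 through a methylene group, the oxygen, a methylene group and C4, and you have a five-membered ring that shares C3-C4 with the carbon ring. The ether oxygen and the hydroxymethyl group take part in no bond change. C3, C4 and C5 are drawn as stereocentres in the product. The transition state of this step has the cis shape.

Energies are electronic, at B3LYP-D3(BJ)/def2-SVP; the barrier is counted from the minimum at the reactant end of the path; each number in a solvent rests on single points at the gas-phase geometries and is set against the gas phase; 0.5 kcal/mol or less counts as about the same. For this ring closure the calculation finds a barrier of 18.6 kcal/mol in the gas phase. With the conductor-like model, acetonitrile lowers the barrier by 0.2 kcal/mol; toluene lowers it by 0.1 kcal/mol: both count as about the same as in the gas phase. With SMD, acetonitrile leaves the barrier unchanged to the tenth of a kcal/mol; toluene raises it by 0.1 kcal/mol: both count as about the same as in the gas phase. For each solvent the two continuum models, the conductor-like one and SMD, give barriers within 0.5 kcal/mol of each other. By charge is meant the IAO charge. The labelled atoms as drawn are the carbons C3, C4, C5, C6, C8 and C9, where C6-C5 and C3-C4 form, C6-C8, C9-C3 and C5-C4 drop to single bonds, and C8-C9 rises to a double bond. The labelled atoms bear about as much charge, whatever its sign, at the transition state as at the reactant end of the path. Of every 100 steps computed alike whose labelled atoms bear about as much charge, signs aside, at the transition state, acetonitrile in the conductor-like model lowers the barrier in 51, leaves it about the same in 33 and raises it in 16: this step is one of the 33 with about the same barrier; in SMD acetonitrile leaves this step's barrier about the same.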